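`O=[c:1]1[o:7][c:5](-c2ccccc2)[n:2][n:9]1C1CC1`

Notes on what "the barrier" means, oxadiazolone case. The molecule is a five-membered ring. Going round it: C1, O7, C5, N2, N9. C1 carries the exocyclic carbonyl oxygen and sits between O7 and N9, C5 carries the phenyl group, and N9 carries the cyclopropyl group. The step as drawn: `O=[c:1]1[o:7][c:5](-c2ccccc2)[n:2][n:9]1C1CC1>>O=[C:1]=[O:7].c1ccc([C:5]#[N+:2][N-:9]C2CC2)cc1`. The step drawn here, read from left to right, is a loss of carbon dioxide from a 1,3,4-oxadiazol-2(3H)-one to a nitrile imine. Two ring bonds break, C5-O7 and N9-C1. C1 and O7 leave as carbon dioxide, with C1-O7 rising to a double bond, while C5-N2 rises to a triple bond. The phenyl group and the cyclopropyl group remain on the open chain C5, N2, N9, drawn with a positive formal charge on N2 and a negative one on N9.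

How high is this saddle point above the ring? And how many numbers can one saddle point carry? Energies are given in electronic energy at ωB97M-V/def2-TZVP//B3LYP-D3(BJ)/def2-SVP in the gas phase, unless something else is named, and a barrier is counted from the minimum at the reactant end of the path. For this step the calculation gives a barrier of 61.3 kcal/mol in electronic energy above the minimum at the reactant end of the path at ωB97M-V/def2-TZVP//B3LYP-D3(BJ)/def2-SVP in the gas phase.

Now the kind of energy, with the saddle point untouched. With zero-point energy included, the step has a barrier of 58.0 kcal/mol in electronic energy with zero-point energy above the minimum at the reactant end of the path at ωB97M-V/def2-TZVP//B3LYP-D3(BJ)/def2-SVP in the gas phase. Enthalpy brings a barrier of 58.8 kcal/mol in enthalpy above the minimum at the reactant end of the path at ωB97M-V/def2-TZVP//B3LYP-D3(BJ)/def2-SVP in the gas phase. The free energy of activation is the free energy difference between the saddle point and the reactant minimum, the quantity that enters the rate in transition state theory. The harmonic treatment comes out at a barrier of 56.1 kcal/mol in free energy (harmonic, 1 atm) above the minimum at the reactant end of the path at ωB97M-V/def2-TZVP//B3LYP-D3(BJ)/def2-SVP in the gas phase. With the low modes treated after Grimme, the step shows a barrier of 56.9 kcal/mol in free energy (low modes after Grimme, 1 atm) above the minimum at the reactant end of the path at ωB97M-V/def2-TZVP//B3LYP-D3(BJ)/def2-SVP in the gas phase. A change of standard state gives a barrier of 56.1 kcal/mol in free energy (harmonic, 1 M) above the minimum at the reactant end of the path at ωB97M-V/def2-TZVP//B3LYP-D3(BJ)/def2-SVP in the gas phase for the harmonic case. For the Grimme case it gives a barrier of 56.9 kcal/mol in free energy (low modes after Grimme, 1 M) above the minimum at the reactant end of the path at ωB97M-V/def2-TZVP//B3LYP-D3(BJ)/def2-SVP in the gas phase.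

Next the level of theory, with the geometries held fixed. Keeping the structures of the saddle point and of the minima on both sides as B3LYP-D3(BJ)/def2-SVP gave them, the barrier in electronic energy above the minimum at the reactant end of the path in the gas phase is 55.0 kcal/mol at B3LYP-D3(BJ)/def2-SVP, 51.9 kcal/mol at B3LYP-D3(BJ)/def2-TZVP, 62.4 kcal/mol at ωB97X-D/def2-SVP, 60.0 kcal/mol at ωB97X-D/def2-TZVP and 61.3 kcal/mol at ωB97M-V/def2-TZVP. Now the shifts, one at a time. Set against B3LYP-D3(BJ)/def2-SVP, B3LYP-D3(BJ)/def2-TZVP//B3LYP-D3(BJ)/def2-SVP lowers the barrier, counted from the minimum at the reactant end of the path, by 3.1 kcal/mol, both in electronic energy in the gas phase. Set against B3LYP-D3(BJ)/def2-SVP, ωB97X-D/def2-SVP//B3LYP-D3(BJ)/def2-SVP raises the barrier, counted from the minimum at the reactant end of the path, by 7.4 kcal/mol, both in electronic energy in the gas phase. Set against B3LYP-D3(BJ)/def2-SVP, ωB97X-D/def2-TZVP//B3LYP-D3(BJ)/def2-SVP raises the barrier, counted from the minimum at the reactant end of the path, by 5.0 kcal/mol, both in electronic energy in the gas phase.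

Where does the step lead? The step has a reaction energy of 41.5 kcal/mol in electronic energy between the minima at the two ends of the path at B3LYP-D3(BJ)/def2-SVP in the gas phase. The step has a reaction energy of 47.6 kcal/mol in electronic energy between the minima at the two ends of the path at ωB97M-V/def2-TZVP//B3LYP-D3(BJ)/def2-SVP in the gas phase.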